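Let us start with what is drawn on the board. In the nitrone `CC/[N+:1]([O-:6])=[CH:5]/c1ccccc1`, C5 carries the phenyl group and one hydrogen and is double-bonded to N1. N1 carries the ethyl group and a positive formal charge, and O6, bonded to it, carries a negative formal charge. In the alkyne `CO[C:8]#[CH:7]`, a triple bond joins C7 and C8. C8 carries the methoxy group, and C7 carries only a hydrogen.

Each molecule offers two reacting ends, so there are two ways of joining them. We draw one way as `CC/[N+:1]([O-:6])=[CH:5]/c1ccccc1.CO[C:8]#[CH:7]>>CC[N:1]1[O:6][CH:7]=[C:8](OC)[C@@H:5]1c1ccccc1`. Here C5-C8 forms and O6-C7 forms, and we call this the substituted carbon at carbon path. The other way turns the alkyne round, as in `CC/[N+:1]([O-:6])=[CH:5]/c1ccccc1.CO[C:8]#[CH:7]>>CC[N:1]1[O:6][C:8](OC)=[CH:7][C@H:5]1c1ccccc1`. Here C5-C7 forms and O6-C8 forms, and we call this the substituted carbon at oxygen path. Each product is a five-membered ring of N1, O6, C5 and the two alkyne carbons. On both paths C7-C8 drops to a double bond and C5-N1 drops to a single bond.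

What should these groups do? The forecaster reasoned that the methoxy oxygen would push electron density onto C7 and leave C8 as the electron-poor end. The forecaster thought that O6 would be the nucleophilic end of the nitrone and C5 the electrophilic end. The forecaster reasoned that the filled orbital of the alkyne and the empty orbital of the nitrone would pair C7 with C5 and O6 with C8. The forecaster argued that bringing C8 toward C5 would also push the methoxy and phenyl groups together. The forecaster expected that the substituted carbon at oxygen path would have the lower barrier, and it judged that the gap between the two would be clear.

The setting, unless another is named: electronic energy, ωB97M-V/def2-TZVP//B3LYP-D3(BJ)/def2-SVP, the gas phase, with a barrier measured from the separated molecules. The blind forecast that the substituted carbon at oxygen path would have the lower barrier holds: the barrier in electronic energy above the separated molecules at ωB97M-V/def2-TZVP//B3LYP-D3(BJ)/def2-SVP in the gas phase on the substituted carbon at carbon path, 17.3 kcal/mol, is higher than that on the substituted carbon at oxygen path, 15.1 kcal/mol. Now the size of the gap: the blind forecast of 4.0 kcal/mol for the gap by which the substituted carbon at oxygen path would lie below the other, both barriers taken in electronic energy above the separated molecules at ωB97M-V/def2-TZVP//B3LYP-D3(BJ)/def2-SVP in the gas phase, came out 1.8 kcal/mol too large, which counts as a hit.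

Setting the two paths side by side, the substituted carbon at oxygen path is favoured over the substituted carbon at carbon path, of the paths computed, and the barrier in electronic energy above the separated molecules at ωB97M-V/def2-TZVP//B3LYP-D3(BJ)/def2-SVP in the gas phase of the substituted carbon at oxygen path lies 2.2 kcal/mol below that of the substituted carbon at carbon path.

What do the two transition states look like? In both, the reacting atoms form a ring of five atoms. The bond orders are of Wiberg's kind, in the IAO basis, at B3LYP-D3(BJ)/def2-SVP. We begin with the substituted carbon at carbon path. C5-C8 has covered 33% of the way to its product bond order at the transition state of the substituted carbon at carbon path, and O6-C7 has covered 31% of the way to its product bond order. Turning to the other path, C5-C7 has covered 34% of the way to its product bond order at the transition state of the substituted carbon at oxygen path, and O6-C8 has covered 27% of the way to its product bond order. Placing the two side by side, the mean share of their change in bond order that the two forming bonds have made at the transition state of the substituted carbon at carbon path, 32%, and that at the transition state of the substituted carbon at oxygen path, 31%, are about the same. The transition state is early in both paths.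

How is the work shared between the two new bonds within each transition state? The synchronicity at the transition state of the substituted carbon at oxygen path, 0.89, is smaller than that at the transition state of the substituted carbon at carbon path, 0.96.

Now the products. The reaction energy in electronic energy between the separate, relaxed molecules of the two sides at ωB97M-V/def2-TZVP//B3LYP-D3(BJ)/def2-SVP in the gas phase on the substituted carbon at carbon path, -49.8 kcal/mol, is higher than that on the substituted carbon at oxygen path, -55.5 kcal/mol.

We end the board with a second pair of barriers: the barrier in electronic energy above the separated molecules at B3LYP-D3(BJ)/def2-SVP in the gas phase on the substituted carbon at carbon path, 13.3 kcal/mol, is higher than that on the substituted carbon at oxygen path, 10.5 kcal/mol.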